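`[CH2:5]=[N+:9]=[N-:2].FC(F)[C:3]#[CH:6]>>FC(F)[C:3]1=[CH:6][CH2:5][N:9]=[N:2]1`

`[CH2:5]=[N+:9]=[N-:2].c1coc([C:3]#[CH:6])n1>>c1coc([C:3]2=[CH:6][CH2:5][N:9]=[N:2]2)n1`

The pair shown is made of two reactions of a single class: from left to right as drawn, a 1,3-dipolar cycloaddition of a diazo compound to an alkyne each time.

One swap separates the two drawings: the group on C3 is difluoromethyl in the difluoromethyl member and an oxazol-2-yl ring in the oxazol-2-yl member. Left-hand side, both members: diazomethane, with C5 as its carbon end, N9 in the middle and N2 at the other end, plus an alkyne whose two triple-bonded carbons are C3, carrying the group, and C6, carrying a hydrogen. Right-hand side: a single molecule with a five-membered ring of C3, C6, C5, N9 and N2. Two bonds are new on the right, C5-C6 and N2-C3. C5-N9 drops to a single bond, and C6-C3 drops to a double bond. The formal plus on N9 and the formal minus on N2 are gone, so the right-hand side is drawn with no charges. Now the group's place. On the left it is attached to C3, an alkyne carbon, so it sits directly on an atom whose bonds change. On the right it is on C3 again, now a ring atom bonded to N2 and C6, and the group lies outside the ring. In the difluoromethyl member the attached atom is the difluoromethyl carbon; in the oxazol-2-yl member it is the oxazole carbon flanked by the ring oxygen and the ring nitrogen.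

The four reaction energies are electronic energies, computed at B3LYP-D3(BJ)/def2-SVP; reactants and products keep their gas-phase structures, and the solvent model is applied to these in a single-point calculation; which member has the lower, that is the more negative, reaction energy is said only for differences above 1.0 kcal/mol; either member's reaction energy is a difference between the separate, relaxed molecules of the two sides: right-hand side less left-hand side.

Taken in the gas phase, the reaction energy is -58.6 kcal/mol in the difluoromethyl member's case and -57.3 kcal/mol in the oxazol-2-yl member's: the difluoromethyl member is lower in reaction energy by 1.3 kcal/mol.

The reaction energies in a conductor-like polarizable continuum model of acetonitrile are -60.0 kcal/mol (the difluoromethyl member) and -58.6 kcal/mol (the oxazol-2-yl member); the two differ by 1.4 kcal/mol, with the difluoromethyl member the lower.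

Subtracting the difluoromethyl member's reaction energy from the oxazol-2-yl member's gives the energy of a formal exchange: the oxazol-2-yl member's reaction forwards, the difluoromethyl member's backwards.

As the medium changes, the difluoromethyl member's reaction energy shifts by -1.4 kcal/mol, the oxazol-2-yl member's by -1.3 kcal/mol: the difference goes from +1.3 kcal/mol to +1.4 kcal/mol, a change of 0.1 kcal/mol.

For this class the count runs over 329 pairs, which draw on 315 reactions: 0.6 kcal/mol is the median size of a difference's change, 1.0 kcal/mol that of a reaction energy's shift; in eight pairs out of ten the change is 1.6 kcal/mol or less; for the 261 pairs that can be ranked in the gas phase, the ranking in the conductor-like model of acetonitrile is the same in 227, reversed in none and too close to call in 34; that count includes this pair.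

For a pair of the class that was not counted, the difference in the gas phase is kept as the estimate in the conductor-like model of acetonitrile, with 1.6 kcal/mol either way covering eight cases out of ten; in 227 of the 261 ranked pairs the lower member stays the same; the 0.6 kcal/mol of a difference compares with 1.0 kcal/mol for a reaction energy on its own: larger, though not double; the counts compare one setting with the other and give no verdict on the continuum model.

This pair's own difference changes by 0.1 kcal/mol between the two settings, within the rule's 1.6 kcal/mol; in the gas phase as in the conductor-like model of acetonitrile, the lower reaction energy belongs to the difluoromethyl member.

How often such an estimate holds was counted on some computed cases of the class; for further cases it may hold less often.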